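`Clc1ccccc1-c1ncccc1[CH:7]=[O:4].[IrH+:5]<-1<-2<-3<-45(<-[c]6(C)[c]4([c-]3([c]2([c]61C)C)C)C)<-[NH2:6]CC[N:3]5S(C)(=O)=O`

A: The organic partner is a pyridine aldehyde: C7 carries O4 and sits on the pyridine ring, and the neighbouring ring carbon bears a chlorophenyl group. It is bound to no atom of the metal complex beside it. Here are the aldehyde with its iridium hydride complex, and the alcohol with the iridium amido complex: `Clc1ccccc1-c1ncccc1[CH:7]=[O:4].[IrH+:5]<-1<-2<-3<-45(<-[c]6(C)[c]4([c-]3([c]2([c]61C)C)C)C)<-[NH2:6]CC[N:3]5S(C)(=O)=O>>Clc1ccccc1-c1ncccc1[CH2:7][OH:4].[Ir+:5]<-1<-2<-3<-45([NH:6]CC[N:3]5S(=O)(C)=O)<-[c]5(C)[c-]1([c]4([c]2(C)[c]53C)C)C`.

B: The origin of both geometries and energies is a neural network potential named OrbMol v2. What sits on the metal?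

A: The ligands on Ir5 at the start include pentamethylcyclopentadienyl and a mesylated ethylenediamine. H5 sits on Ir5, H6 sits on N6, and an ethylene bridge joins N6 to N3, which carries the sulfonyl group. The whole is neutral, as the charges drawn on the metal and on its ring cancel.

B: And what happens to them?

A: In kind, the step is a transfer of two hydrogens, one from iridium and one from nitrogen, to a carbonyl group. As the drawing has it, C7-H5 and O4-H6 form, and Ir5-H5 and N6-H6 break. The two molecules lie together as one complex at the start and at the end. The aromatic ring on C7 points away from the ring ligand of Ir5, and the opposite arrangement was not computed.

B: The other steps of the cycle were not computed. Now the forecast.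

B: The forecaster saw the structures, the type of step, the method and a remark on the start, and no number. The forecaster took the hydride as electron-rich, fed by the methylated ring ligand, with the mesylated N3 drawing some density away yet helping the amido product. It judged H6 acidified by the metal's surroundings. It saw C7 as an unhindered aldehyde carbon, made more electrophilic by the electron-poor pyridine ring, mistakenly taking the chlorophenyl group as remote from the reaction site, though that group sits ortho to the aldehyde. It pictured a concerted, asynchronous outer-sphere motion, the hydride leading and the proton lagging, helped by a hydrogen bond to O4 already present at the start. From that bound start it expected a small barrier and an early-to-middle saddle point on an exothermic path, with the metal-hydride bond only moderately stretched and the new carbon-hydrogen contact still long. It committed to a modestly negative reaction energy, the alcohol staying hydrogen-bonded to the basic amido nitrogen.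

A: And the calculation?

B: OrbMol v2 imitates ωB97M-V/def2-TZVPD; a small network trained at that level on like steps corrected the electronic energies. The electronic energies contain no zero-point energy, while a hydrogen moves in this step. Barriers count from the starting form, in gas-phase electronic energy. The step crosses a barrier that comes to 13.7 kcal/mol. The start is one located arrangement of the partners, in one conformer, which need not be the lowest. The step ends 4.0 kcal/mol below its start and faces a return barrier of 17.7 kcal/mol.

A: How did the forecast fare on energy?

B: On the barrier the forecaster said 8.0 kcal/mol, which is 5.7 kcal/mol too low. The forecast of -4.0 kcal/mol for the end minus the start met the computed value.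

A: What does the saddle point look like?

B: At the transition state the hydride lies nearer to carbon than to the metal but still bridges both, and the proton is on the move. Ir5-H5 runs from 1.60 Å in the reactant form to 1.97 Å at the transition state, and N6-H6 is 1.02 Å in the reactant form and 1.08 Å in the transition state. C7-H5 goes from 1.24 Å in the transition structure to 1.10 Å in the product form, and O4-H6 is 0.99 Å in the product form. No length is given for O4-H6 in the transition state, where the method is less sure. At the saddle point the angle Ir5-H5-C7 comes to 141°. At the saddle point O4-C7 stands at 1.31 Å; it is 1.21 Å in the reactant form and 1.41 Å in the product form. Ir5-N6 is 2.17 Å in the reactant form, 2.12 Å at the saddle point and 1.98 Å in the product form. Ir5-N3 is 2.08 Å in the transition structure, against 2.12 Å in the reactant form and 2.02 Å in the product form.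

A: And the forecast for the moving hydride?

B: The guess for C7-H5 at the saddle point, 1.60 Å, came out 0.36 Å too long. The guess of 1.72 Å for Ir5-H5 in the transition state turned out 0.25 Å too short.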